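Notes to self, the groups on the reacting atoms as drawn: `C=[C:1](C)[O:6][N:2]=[CH2:4]>>C=[C:1](C)[N+:2]([O-:6])=[CH2:4]`. A carbon-nitrogen bond forms and a carbon-oxygen bond breaks: this step and the other members of its class, steps that start from one molecule, taken from two public data sets and computed anew, share this pattern of bonds. For the class it counts which bonds change and which of them share an atom, nothing else in the molecule; no member has more than 10 non-hydrogen atoms.

Go atom by atom through the reactant. C1 is a vinylic carbon: it carries a methyl group, a double bond to a terminal methylene, and a single bond to O6. That makes the group on O6 an isopropenyl group. O6 has two neighbours, C1 and N2, and both of its bonds are single. N2 bears O6 on one side and C4 on the other, and its bond to C4 is a double bond. C4 is a bare methylene end with two hydrogens. The reactant is an open chain of six non-hydrogen atoms with no ring: the isopropenyl ether of formaldehyde oxime.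

At the reacting centre, C1-O6 breaks and C1-N2 forms, which hands the isopropenyl group from O6 to the neighbouring N2. New in the product is the C1-N2 bond: N2 now bears C1, O6 and C4 and carries a formal positive charge, while O6, now terminal, carries a formal negative charge. The product is a nitrone.

Electronic energies in the gas phase, barriers from the minimum at the reactant end of the path; both levels on geometries from B3LYP-D3(BJ)/def2-SVP. This step's barrier is 61.7 kcal/mol at M06-2X/def2-TZVP and 61.1 kcal/mol at ωB97M-V/def2-TZVP: it moves by -0.6 kcal/mol. Of its class 120 steps are computed alike: for them that move has a median of -2.3 kcal/mol, and eight of ten lie between -3.1 kcal/mol and -0.2 kcal/mol: this step lies inside that span. Take the barrier at M06-2X/def2-TZVP of a next step computed alike and add the median of its class; the barrier at ωB97M-V/def2-TZVP should lie within 2.1 kcal/mol of that: in the class itself that held for eight of ten or more of the steps. Taken as it is, this step's barrier at M06-2X/def2-TZVP misses the one at ωB97M-V/def2-TZVP by 0.6 kcal/mol; the sum with the median, 59.4 kcal/mol, is 1.7 kcal/mol off, within the allowance; on this step the median added makes the miss larger, not smaller. This step is itself among the 120 steps counted.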